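Structures as drawn: `C1(CCCCC1)n1[c:1]([O-:8])nnc1Sc1sc([N+]([O-])=O)cn1.[CH3:9][Cl:5]>>n1n[c:1](n(C2CCCCC2)c1Sc1ncc(s1)[N+]([O-])=O)[O:8][CH3:9].[Cl-:5]` The substrate has a five-membered ring of three nitrogens and two carbons. O8 sits on one of those carbons, C1, and carries the formal negative charge. A cyclohexyl group stands on the ring nitrogen next to C1. The other ring carbon bears a sulfur linking to a second five-membered ring, and that ring holds a nitro group. In the chloromethane, C9 carries three hydrogens and Cl5. Between the two sides, O8-C9 forms and C9-Cl5 breaks. The products hold a methoxy group on C1 and a chloride ion.

In kind, the step is a displacement of halide from an alkyl halide by an aryloxide.

How high is the barrier of this step? Which kind of energy does that number belong to, and how far does it move when the kind changes? Where does the count begin?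

Energies are gas-phase electronic energy, counted from the separated molecules, if nothing else is said. The origin of both geometries and energies is OrbMol v2, a neural network potential. The calculation gives this step a 9.8 kcal/mol barrier, in electronic energy, above the separated molecules. One starting conformer stands behind the barrier.

Now the kind of energy: what happens when the bare electronic energy gives way to free energy? Treating low modes after Grimme means giving each vibration an entropy between that of a harmonic oscillator and that of a free rotor, the softer the vibration the closer to the rotor, while zero-point energy and enthalpy stay harmonic. On the scale of free energy (298 K and 1 atm, low modes treated after Grimme), the barrier counted from the separated molecules stands 11.9 kcal/mol higher than in electronic energy. In free energy the step carries a 21.7 kcal/mol barrier, in free energy, above the separate molecules.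

Now the other zero, where the two partners lie together. Back in electronic energy, the same saddle point has a 19.9 kcal/mol barrier, in electronic energy, above the complex of both partners. Counting from the complex of the two partners instead of the isolated molecules puts 10.1 kcal/mol on the electronic barrier. In free energy, the step shows a 21.2 kcal/mol barrier, in free energy, above the complex of the two partners. The potential was trained to match ωB97M-V in def2-TZVPD.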